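In `O=CNC[CH:3]([OH:8])[CH:1]=[O:4]` the carbon C3 bears a hydrogen, H3, and a hydroxyl group, O8-H8, and it is bonded directly to the aldehyde carbon C1, whose oxygen is O4. On its other side C3 carries the methylene group that leads to the formamide nitrogen; that part of the chain is drawn the same in the product `O=CNC[C:3](=[O:8])[CH2:1][OH:4]`. Comparing the two structures shows what has to happen. C3-H3 breaks and C1-H3 forms, so the hydrogen passes from one carbon to its neighbour. O8-H8 breaks and O4-H8 forms, so the hydroxyl hydrogen passes from one oxygen to the other. C3-O8 rises to a double bond, and C1-O4 drops to a single bond. The hydroxy aldehyde thereby becomes a hydroxy ketone, with the carbonyl group moved along the chain by one carbon.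

At the saddle point the reacting atoms form a ring of six atoms. The saddle point and the minima on both sides were optimised at B3LYP-D3(BJ)/def2-SVP in the gas phase, and the remaining levels are single points on those geometries.

Two questions are open for a case of this kind. How high is the barrier for moving two hydrogens in the same step? By how much does the answer differ among the levels applied to these geometries? A convention comes beforehand: unless something else is named, an energy here is an electronic energy at B3LYP-D3(BJ)/def2-SVP in the gas phase, and a barrier is counted from the minimum at the reactant end of the path.

For the climb itself, on the geometries optimised at B3LYP-D3(BJ)/def2-SVP, the saddle point's and those of the minima on both sides, the barrier in electronic energy above the minimum at the reactant end of the path in the gas phase comes to 40.9 kcal/mol at B3LYP-D3(BJ)/def2-SVP, 41.2 kcal/mol at B3LYP/def2-SVP and 43.9 kcal/mol at M06-2X/def2-TZVP. The reaction energy is treated in the same order of levels, beginning with the geometry's own, where the calculation finds a reaction energy in electronic energy between the minima at the two ends of the path at B3LYP-D3(BJ)/def2-SVP in the gas phase that comes to -3.1 kcal/mol. With the dispersion term left out, the corresponding value is a reaction energy in electronic energy between the minima at the two ends of the path at B3LYP/def2-SVP//B3LYP-D3(BJ)/def2-SVP in the gas phase that comes to -3.4 kcal/mol. On the barrier, at B3LYP-D3(BJ)/def2-SVP, in electronic energy, the D3(BJ) dispersion term moves the barrier, counted from the minimum at the reactant end of the path, by 0.2 kcal/mol, which counts as about the same. The remaining level changes functional and basis set alike, and for the two ends of the path it yields a reaction energy in electronic energy between the minima at the two ends of the path at M06-2X/def2-TZVP//B3LYP-D3(BJ)/def2-SVP in the gas phase that comes to -3.7 kcal/mol. As for the barrier, in electronic energy in the gas phase, the change from B3LYP-D3(BJ)/def2-SVP to M06-2X/def2-TZVP//B3LYP-D3(BJ)/def2-SVP raises the barrier, counted from the minimum at the reactant end of the path, by 3.0 kcal/mol.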